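The bonds to be made and broken stand in the drawing `C[B:4](C)[CH2:8]/[CH:2]=[CH:7]/c1ccccc1Cl>>C[B:4](C)[C@@H:7](c1ccccc1Cl)[CH:2]=[CH2:8]`: B4-C7 is the new bond, and B4-C8 is lost. The step drawn here, read from left to right, is a 1,3-borotropic shift of an allylboron compound. On the left, the boron atom B4 is bonded to three carbons: those of two methyl groups and the methylene carbon C8. C8 is singly bonded to C2, and C2 is doubly bonded to C7, with the double bond drawn trans. Each of C2 and C7 bears one hydrogen. C7 also bears a benzene ring, and that ring has a chlorine on the carbon next to its point of attachment. On the right, B4 stands on C7, which carries four different groups: boron, the chlorinated ring, C2 and one hydrogen. The drawing gives C7 one defined configuration, which makes it a stereocentre. C8-C2 rises to a double bond, with C8 as the terminal methylene end of a vinyl group, and C2-C7 drops to a single bond. The two molecules are isomers, and neither carries a formal charge as drawn. The comparison is of electronic energies in the gas phase; one set of geometries, optimised at B3LYP-D3(BJ)/def2-SVP, serves both levels; reaction energies are differences between the reactant and the product, each at its lowest located minimum. This step's reaction energy reads 5.6 kcal/mol at B3LYP/def2-SVP and 2.1 kcal/mol at B3LYP-D3(BJ)/def2-SVP, a shift of -3.5 kcal/mol. Over 211 counted steps of this class, the shift has its median at -1.9 kcal/mol; -2.9 kcal/mol to -0.8 kcal/mol holds eight of ten; this step is among those counted and lies under that span. Given a further step of the class, the estimate of the reaction energy at B3LYP-D3(BJ)/def2-SVP is the value at B3LYP/def2-SVP less 1.9 kcal/mol, usually to within 1.1 kcal/mol (how far the span above reaches from its median); the margin is on the shift between the two levels alone, not on how accurate either level is. On this step: 5.6 kcal/mol less 1.9 kcal/mol gives 3.7 kcal/mol, against 2.1 kcal/mol at B3LYP-D3(BJ)/def2-SVP, a gap of 1.6 kcal/mol, outside the margin.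

How often such an estimate holds was counted on some computed cases of the class; for further cases it may hold less often.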